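`Clc1ccc([N:8]=[N+:5]=[N-:3])cc1.CC(=O)[C:9](C)=[CH2:4]`

Look at the ring of five atoms in which the bonds change: N8, N5 and N3 of the azide, with C9 and C4 of the alkene. You have the reaction as drawn here: `Clc1ccc([N:8]=[N+:5]=[N-:3])cc1.CC(=O)[C:9](C)=[CH2:4]>>CC(=O)[C@@:9]1(C)[N:3]=[N:5][N:8](c2ccc(Cl)cc2)[CH2:4]1`. As drawn, from left to right, this step is a 1,3-dipolar cycloaddition of an azide to an alkene.

What does each partner bring? N8 carries the chlorophenyl ring and is joined to N5, and N5 is joined to the end nitrogen N3. On the left of the arrow, N5 carries a formal positive charge and N3 a formal negative charge. On the right, neither charge is drawn. In the alkene, C4 is the methylene end, and C9 carries a methyl group and an acetyl group.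

Which bonds must form? Two of them, N8-C4 and N3-C9, and you can see that these close the ring. Read the right side of the arrow and you find three nitrogens in a row and two carbons, with C4 bonded to N8 and C9 bonded to N3. What else changes in the drawing? C4-C9 drops to a single bond, and N8-N5 drops to a single bond. N3-N5 is drawn double on both sides of the arrow. The chlorophenyl ring stays on N8, and the methyl and acetyl groups stay on C9.

Two conventions come in now. The level is B3LYP-D3(BJ)/def2-SVP in the gas phase, the energies are given in electronic energy and a barrier is counted from the complex of the two partners, unless something else is named. By bond order is meant the Wiberg bond order in the IAO basis, by charge the IAO charge.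

Now look at the two forming bonds, N8-C4 and N3-C9: the point at 3% of the stretch of the path in which the bonds change has an electronic energy at B3LYP-D3(BJ)/def2-SVP in the gas phase of 10.3 kcal/mol above the complex of the two partners, with 2.47 Å for N8-C4 (bond order 0.07), 2.69 Å for N3-C9 (0.04).

How high is the barrier? The calculation finds a barrier that comes to 18.7 kcal/mol in electronic energy above the complex of the two partners at B3LYP-D3(BJ)/def2-SVP in the gas phase. Beside it stands a barrier that comes to 22.4 kcal/mol in electronic energy above the complex of the two partners at ωB97M-V/def2-TZVP//B3LYP-D3(BJ)/def2-SVP in the gas phase.

Where does the transition state lie? The transition state comes at 43% of the stretch of the path in which the bonds change. And how far have the two forming bonds changed there? The two forming bonds have made 34% of their change in bond order at the transition state, on average: by that measure (under 40% early, over 60% late) it is early; where it lies on the way, in per cent of the stretch, is another measure. The optimised structure there is s-cis, with the oxygen of the non-reacting carbonyl group on the same side of its bond to C9 as the double bond C4-C9. The path has a single stage.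

Next, look again at N8-C4 and N3-C9: the point at 96% of the stretch of the path in which the bonds change has an electronic energy at B3LYP-D3(BJ)/def2-SVP in the gas phase of 10.9 kcal/mol below the complex of the two partners, with 1.53 Å for N8-C4 (bond order 0.92), 1.65 Å for N3-C9 (0.86). The path goes on beyond the point at 96% of that stretch: the energy there is still 9.8 kcal/mol above the minimum at the product end of the path. The step as a whole has a reaction energy that comes to -20.7 kcal/mol in electronic energy between the minima at the two ends of the path at B3LYP-D3(BJ)/def2-SVP in the gas phase.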